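On the left of `COC(=O)c1ccc([C@H:5]2[CH:8]=[CH:7][CH2:2][O:3][S@@:9]2=O)cc1>>COC(=O)c1ccc(/[CH:5]=[CH:8]\[CH:7]=[CH2:2])cc1.O=[S:9]=[O:3]`, C5 carries one hydrogen, a benzene ring with a methyl ester group in the para position, and the sulfur S9. Next to C5 stands C8, which shares a double bond with C7. C7 is bonded to the methylene carbon C2, and C2 is bonded to the ring oxygen O3. O3 is bonded in turn to S9, and S9 also bears a second oxygen, doubly bonded and outside the ring, which carries no label. Counted round, C5, C8, C7, C2, O3 and S9 make a ring of six atoms.

What leaves, and what stays? The right-hand side holds two molecules, so the ring is gone. S9 departs with O3 and the unlabelled oxygen as sulfur dioxide. The four carbons C5, C8, C7 and C2 stay joined in a chain, and the aryl ring stays on C5 with its ester group untouched.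

Which bonds have to change? S9 and O3 part from the carbon chain, so two bonds break: C5-S9 and C2-O3. Within the departing fragment, O3-S9 rises to a double bond. Within the chain, C5-C8 rises to a double bond, C7-C2 rises to a double bond, and C8-C7 drops to a single bond. The product is a diene, with the aryl ring on C5 at one end and a methylene end at C2.

What else can be read from the drawing? C5 and S9 are stereocentres in the reactant, and neither remains one in the products. Across the new C5-C8 double bond, the aryl ring and C7 are drawn cis. At the saddle point the reacting atoms form a ring of six atoms, and its shape is endo. All six of these bond changes belong to this one step.

How high is the barrier to this loss of sulfur dioxide?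

No structure was relaxed in a solvent: each number there rests on single points at the gas-phase geometries and is set against the gas phase; energies are electronic, at B3LYP-D3(BJ)/def2-SVP, the barrier counted from the minimum at the reactant end of the path; 0.5 kcal/mol or less counts as about the same.

The calculation finds a barrier of 22.4 kcal/mol in the gas phase.

The conductor-like model raises the barrier by 0.2 kcal/mol in acetonitrile and raises it by 0.1 kcal/mol in toluene: both count as about the same as in the gas phase.

SMD raises the barrier by 0.3 kcal/mol in acetonitrile and raises it by 0.2 kcal/mol in toluene: both count as about the same as in the gas phase.

Which of the two continuum models is used, the conductor-like one or SMD, moves the barrier by no more than 0.5 kcal/mol for either solvent.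

By charge is meant the IAO charge.

The labelled atoms are the chain carbons C5, C8, C7 and C2, the ring oxygen O3 and the sulfur S9; at them C5-S9 and C2-O3 break, C5-C8, C7-C2 and O3-S9 each rise to a double bond, and C8-C7 drops to a single bond.

At the transition state the labelled atoms bear about as much charge, signs aside, as at the reactant end of the path.

Take 100 steps computed alike whose labelled atoms bear about as much charge, signs aside, at the transition state: acetonitrile in the conductor-like model lowers the barrier in 46 of them, leaves it about the same in 36 and raises it in 18; this step is among the 36 with about the same barrier; in SMD acetonitrile leaves this step's barrier about the same.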